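`c1ccc(O/[CH:9]=[CH:2]\[CH2:8][O:1][C:5]#[N:3])cc1>>c1ccc(O[C@@H:9]([N:3]=[C:5]=[O:1])[CH:2]=[CH2:8])cc1`

`CC(C)O/[CH:9]=[CH:2]\[CH2:8][O:1][C:5]#[N:3]>>CC(C)O[C@@H:9]([CH:2]=[CH2:8])[N:3]=[C:5]=[O:1]`

As drawn, from left to right, either reaction is a [3,3]-sigmatropic rearrangement of an allylic cyanate or thiocyanate to an isocyanate or isothiocyanate.

The phenoxy member and the isopropoxy member share one reacting chain: the cyanate oxygen O1 is joined to the methylene carbon C8, C8 to the alkene carbon C2, and C2 by a double bond to C9, while O1 also carries C5, which is triply bonded to N3. The same bonds change in both reactions. The new bond N3-C9 forms, and the O1-C8 bond breaks. The C2-C9 double bond drops to a single bond, C8-C2 rises to a double bond, and C5-O1 rises to a double bond, while N3-C5 goes from a triple to a double bond. The reacting atoms form a ring of six atoms at the transition state. The one group that is changed stands on C9, an atom that gains a bond, and is attached there through its oxygen. In the phenoxy member that oxygen carries a benzene ring, in the isopropoxy member an isopropyl group. Each product holds the isocyanate group on C9, which also bears the varied group and a vinyl group made up of C2 and C8.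

Both members' barriers are counted from the reactant at its lowest located minimum; at 1.0 kcal/mol or less a gap counts as too close to call; every barrier below is computed at B3LYP-D3(BJ)/def2-SVP in the gas phase; both kinds of energy are computed on one set of geometries, optimised at B3LYP-D3(BJ)/def2-SVP, with the harmonic frequencies from there; a free energy here means 298.15 K and an ideal gas at 1 atm for every molecule.

The phenoxy member's barrier stands at 10.0 kcal/mol and the isopropoxy member's at 9.3 kcal/mol in electronic energy; at 0.7 kcal/mol apart the two are too close to call.

The phenoxy member comes to a barrier of 10.0 kcal/mol in free energy, the isopropoxy member to one of 8.7 kcal/mol; the isopropoxy member's is the lower by 1.3 kcal/mol.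

From electronic energy to free energy the phenoxy member's barrier moves by 0.0 kcal/mol and the isopropoxy member's by -0.6 kcal/mol; the isopropoxy member's barrier less the phenoxy member's makes a gap of -0.7 kcal/mol before the change and of -1.3 kcal/mol after, a move of 0.6 kcal/mol.

With 206 pairs of 148 reactions of this class counted, a barrier's move has a median size of 0.6 kcal/mol, a gap's move one of 0.4 kcal/mol, and eight of ten gaps move by no more than 1.1 kcal/mol; where the gap is called in electronic energy, in 141 pairs, the order holds in free energy in 125, turns in none and is too close to call in 16; this pair is among those counted.

If a further pair of this class is in question, the gap in free energy is estimated as the gap in electronic energy, plus or minus 1.1 kcal/mol in eight cases of ten; a single barrier moves further, though by less than twice as much: 0.6 kcal/mol in the median against 0.4 kcal/mol; the 1.1 kcal/mol comes from the spread of the gaps' moves and says nothing of the error of the harmonic treatment.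

Here the gap moves by 0.6 kcal/mol, which is within the allowance of 1.1 kcal/mol; too close to call in electronic energy, the pair's order is called in free energy: the isopropoxy member has the lower barrier.

How often such an estimate holds was counted on some computed cases of the class; for further cases it may hold less often.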